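Start with what is drawn. The diene `[CH2:2]=[CH:8]/[CH:7]=[CH:1]\Cl` carries a chlorine on its terminal carbon C1, while its other end, C2, is a plain methylene. The partner `O=C1[CH:3]=[CH:9]C(=O)C(Br)=C1` is a six-membered ring with two carbonyl groups; C3 and C9 are its unsubstituted alkene carbons, each next to a carbonyl carbon, and the bromine sits on the other alkene of that ring. C2-C3 forms and C1-C9 forms, C2-C8 and C7-C1 each drop to a single bond, C3-C9 drops to a single bond, and C8-C7 rises to a double bond. The reacting atoms make a ring of six at the transition state, and the approach treated is the exo one. The product is `O=C1C(Br)=CC(=O)[C@@H]2CC=C[C@H](Cl)[C@H]12`.

The forecaster reasoned that the two carbonyl groups and the bromine make the ring a strong electron-poor partner. It reasoned that the chlorine leaves the diene a mildly deactivated donor, so the barrier should be moderate. For the reaction energy, the forecaster argued that two pi bonds are traded for two sigma bonds, so the step should release energy. It thought that the lost conjugation of both partners and the cis ring fusion would temper that release.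

Now a convention is needed: energies are given in electronic energy at ωB97M-V/def2-TZVP//B3LYP-D3(BJ)/def2-SVP in the gas phase, unless something else is named, and a barrier is counted from the separated molecules. For the saddle point the calculation finds a 21.9 kcal/mol barrier in electronic energy above the separated molecules at ωB97M-V/def2-TZVP//B3LYP-D3(BJ)/def2-SVP in the gas phase. The blind forecast of 21.0 kcal/mol for the barrier in electronic energy above the separated molecules at ωB97M-V/def2-TZVP//B3LYP-D3(BJ)/def2-SVP in the gas phase came out 0.9 kcal/mol too low, which counts as a hit. Across the whole step, the blind forecast of -20.0 kcal/mol for the reaction energy in electronic energy between the separate, relaxed molecules of the two sides at ωB97M-V/def2-TZVP//B3LYP-D3(BJ)/def2-SVP in the gas phase came out 23.5 kcal/mol too high.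

That same saddle point can be quoted in other kinds of energy. As a start, going from electronic energy to electronic energy with zero-point energy at B3LYP-D3(BJ)/def2-SVP in the gas phase raises the barrier, counted from the separated molecules, by 1.5 kcal/mol. Next, going from electronic energy to enthalpy at B3LYP-D3(BJ)/def2-SVP in the gas phase moves the barrier, counted from the separated molecules, by 0.8 kcal/mol, which counts as about the same. The harmonic free energy comes out as a 37.3 kcal/mol barrier in free energy (harmonic, 1 atm) above the separated molecules at ωB97M-V/def2-TZVP//B3LYP-D3(BJ)/def2-SVP in the gas phase. In the treatment of low modes after Grimme, each vibration's entropy lies between that of a harmonic oscillator and that of a free rotor, the softer the vibration the closer to the rotor, while zero-point energy and enthalpy stay harmonic. With it one obtains a 38.0 kcal/mol barrier in free energy (low modes after Grimme, 1 atm) above the separated molecules at ωB97M-V/def2-TZVP//B3LYP-D3(BJ)/def2-SVP in the gas phase. Changing the standard state as well leaves a 36.1 kcal/mol barrier in free energy (low modes after Grimme, 1 M) above the separated molecules at ωB97M-V/def2-TZVP//B3LYP-D3(BJ)/def2-SVP in the gas phase.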